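`C[Si](C)(C)C[C:7]([N-:1][N+:5]#[C:4]C)=[O:2]`

The bonds to be made and changed, C4-O2, N1-C7, C4-N5 and C7-O2, stand between the labelled atoms of `C[Si](C)(C)C[C:7]([N-:1][N+:5]#[C:4]C)=[O:2]>>C[Si](C)(C)C[c:7]1[n:1][n:5][c:4](C)[o:2]1`. The step drawn here, read from left to right, is a ring closure of an N-acyl nitrile imine to a 1,3,4-oxadiazole.

On the left stands an open-chain molecule with two formal charges, plus on N5 and minus on N1, and these two nitrogens are bonded to each other. N5 is joined to C4 by a triple bond, and C4 carries a methyl group. N1 is bonded to the acyl carbon C7, which holds O2 as its carbonyl oxygen. C7 also carries a trimethylsilylmethyl group: a methylene links it to a silicon atom bearing three methyl groups. On the right stands a neutral molecule with a five-membered ring of C7, N1, N5, C4 and O2. The new bond is C4-O2, which closes that ring and leaves O2 bound to both carbons. No bond is drawn as breaking. In the Kekulé form of the product, C7-O2 drops to a single bond and N1-C7 rises to a double bond. C4-N5 is drawn triple on the left and double on the right. Both formal charges are gone from the product.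

All energies are electronic energies in the gas phase; the two levels differ in how the energy is computed, not in the structures: the geometries are those of B3LYP-D3(BJ)/def2-SVP; reaction energies are differences between the reactant and the product, each at its lowest located minimum. This step's reaction energy is -31.9 kcal/mol at B3LYP-D3(BJ)/def2-SVP and -40.4 kcal/mol at ωB97M-V/def2-TZVP; the shift is -8.5 kcal/mol. For this class (134 counted steps), the median shift is -8.9 kcal/mol, with eight of ten between -9.7 kcal/mol and -8.1 kcal/mol; among those counted, this step lies inside that span. On a further step of the class, the class's rule gives that step's reaction energy at ωB97M-V/def2-TZVP as the one at B3LYP-D3(BJ)/def2-SVP less 8.9 kcal/mol; 0.8 kcal/mol is the margin (how far that span reaches from its median); the margin tells how well the one level can stand in for the other in this class, not how accurate either is. On this step: -31.9 kcal/mol less 8.9 kcal/mol gives -40.8 kcal/mol; the calculation at ωB97M-V/def2-TZVP has -40.4 kcal/mol, a gap of 0.4 kcal/mol, inside the margin.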